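`CO[C:7]1=[CH:10][C@@H:9]2[C:11](=O)[O:3][C@H:2]1[C:4](C(F)(F)F)=[CH:6]2`

Which bonds have to break and which have to form, C9-C11 and C2-O3 among them, in this step: `CO[C:7]1=[CH:10][C@@H:9]2[C:11](=O)[O:3][C@H:2]1[C:4](C(F)(F)F)=[CH:6]2>>O=[C:11]=[O:3].CO[c:7]1[cH:2][c:4](C(F)(F)F)[cH:6][cH:9][cH:10]1`?

As drawn, from left to right, this step is a retro-Diels-Alder loss of carbon dioxide from the bicyclic adduct of a 2-pyrone and an alkyne.

Start with the two bonds that break. C9-C11 joins a ring carbon to the carbonyl carbon, and C2-O3 joins a second ring carbon to the ester oxygen. No bond forms between atoms that stand apart on the left: every bond of the products joins a pair of atoms that is already joined in the reactant.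

The reactant is a bicycle, a six-membered carbon ring spanned by a two-atom ester bridge. Its ring runs through C2, C7, C10, C9, C6 and C4. C2 and C9 are the bridgeheads, each with one hydrogen, and the bridge between them consists of O3 and C11, which bears the carbonyl oxygen. C7 carries a methoxy group and is double-bonded to C10, which carries a hydrogen. C4 carries a trifluoromethyl group and is double-bonded to C6, which also carries a hydrogen.

The right-hand side holds two molecules. One is carbon dioxide, made up of C11, O3 and the carbonyl oxygen; O3-C11 rises to a double bond. The other is a benzene ring built from the six ring carbons, with the methoxy group on C7, the trifluoromethyl group on C4, and C2 between those two carbons. C9-C6, C9-C10, C4-C2 and C2-C7, drawn single on the left, gain double-bond character. C6-C4 and C10-C7, drawn double on the left, become bonds of the benzene ring.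

Both levels are run on one set of geometries, from B3LYP-D3(BJ)/def2-SVP; electronic energies in the gas phase are used throughout; by reaction energy is meant the difference between the separate, relaxed molecules of the two sides.

For this step the calculation gives a reaction energy of -47.1 kcal/mol at B3LYP-D3(BJ)/def2-SVP and of -43.3 kcal/mol at ωB97M-V/def2-TZVP; that is a shift of +3.8 kcal/mol.

Among the 367 steps counted for this class, the shift has its median at +3.6 kcal/mol; +3.0 kcal/mol to +4.4 kcal/mol holds eight of ten; this step is among those counted and lies inside that span.

With a further step of this class in hand, add 3.6 kcal/mol to its reaction energy at B3LYP-D3(BJ)/def2-SVP to estimate the one at ωB97M-V/def2-TZVP, with a margin of 0.8 kcal/mol, that span's farthest reach from its median; the margin tells how well the one level can stand in for the other in this class, not how accurate either is.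

This step by the rule: -47.1 kcal/mol plus 3.6 kcal/mol comes to -43.5 kcal/mol; at ωB97M-V/def2-TZVP the calculation gives -43.3 kcal/mol, 0.2 kcal/mol away, inside the margin.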